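In `C/[C:5](N)=[N:3]\[C@@H:4](N)[OH:9]>>C[C@@:5](N)(/[N:3]=[CH:4]\N)[OH:9]`, with C5-O9 to be made and C4-O9 to be broken, what happens at the reacting atoms, and what barrier does the step carry? A class here gathers steps in which the same bonds change; in this step a carbon-oxygen bond forms, a carbon-oxygen bond breaks, a carbon-nitrogen single bond becomes a double bond and a carbon-nitrogen double bond becomes a single bond; its fellow members are steps that start from one molecule, from a public data set, recomputed here. Of a structure only the changing bonds, and which of them have an atom in common, decide on membership; 9 non-hydrogen atoms is the largest member's size.

The reactant is an open-chain molecule. C5 bears a methyl group and an amino group and is joined to N3 by a double bond. N3 is joined to C4 by a single bond, and C4 bears a hydrogen, an amino group and the hydroxyl group of O9. With four different groups on it, C4 is a stereocentre as drawn. The two carbons that exchange the hydroxyl group are the two neighbours of N3: C4-O9 breaks and C5-O9 forms, with the hydrogen staying on O9. C5-N3 drops to a single bond, and C4-N3 rises to a double bond. At the saddle point, C5, N3, C4 and O9 form a ring of four atoms. In the product, C5 bears the methyl group, the amino group, the hydroxyl group and N3, all by single bonds, and is now the stereocentre as drawn; C4 bears a hydrogen and an amino group beside its double bond to N3.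

The two barriers told here count from the minimum at the reactant end of the path; in this class one molecule passes through the saddle point; all at B3LYP-D3(BJ)/def2-SVP, geometries and harmonic frequencies too, as an ideal gas at 298.15 K and 1 atm. To reach a free energy of activation the electronic barrier is corrected for zero-point energy, for thermal enthalpy and, through minus the temperature times its change, for entropy. This step's barrier is 49.2 kcal/mol in electronic energy and 47.3 kcal/mol in free energy: a correction of -1.9 kcal/mol. Counted over 66 of the class's steps, the correction has a median of -1.5 kcal/mol; the middle four fifths reach from -2.9 kcal/mol to -0.5 kcal/mol; the step told here lies inside that range. Taking 1.5 kcal/mol off the electronic barrier of each of these steps gave the one in free energy to within 1.4 kcal/mol in at least four cases in five: the margin to keep. 49.2 kcal/mol less 1.5 kcal/mol leaves 47.7 kcal/mol; computed: 47.3 kcal/mol; the gap, 0.4 kcal/mol, lies inside the margin.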